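The forecaster could see the structures, the list of changing bonds, the level and the medium; it could see no number of the calculation. What, then, can be read from the drawing alone? The reaction as drawn is `N=[C:5](N)[NH2:7].[H]/[N:9]=[CH:6]/C(N)=O>>[H]/N=[C:5](/N)[NH:9][CH:6](C(N)=O)[NH2:7]`. Partner A is `[H]/[N:9]=[CH:6]/C(N)=O`, which bears C6 and N9, and partner B is `N=[C:5](N)[NH2:7]`, which bears C5 and N7.

Two bonds form, C6-N7 and N9-C5, and one breaks, C5-N7, while C6-N9 drops to a single bond. N7 leaves C5 for C6, and N9 becomes attached to C5. The reacting atoms C5, N7, C6 and N9 form a ring of four atoms at the transition state. Nothing in this drawing gives a height or a distance, so anything said about those has to start as an expectation.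

The forecaster reasoned that poorly aligned in-plane orbitals would make a four-centre transfer demanding. It thought that the absence of a polar solvent would leave the separating charge unsupported. The forecaster argued that the amino group remaining on C5 would push density toward the departing N7. It reasoned that the amide group on C6 would make C6 a better acceptor for N7. The forecaster judged that the missing proton relay would outweigh both aids.

For the geometry, the forecaster reasoned that N7 would have to move over to C6 before the new bonds settle, and it expected a strongly stretched C5-N7. The forecaster thought that attack on the electrophilic C5 would develop ahead of cleavage, and it expected N9-C5 to be the shorter of the two. It assumed that making and breaking would advance evenly, and it concluded that the transition state would sit centrally between reactants and product.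

What has to be fixed before any height can be quoted? Its terms: the level is M06-2X/def2-TZVP//B3LYP-D3(BJ)/def2-SVP in the gas phase and the energies are given in electronic energy, unless something else is named; a barrier is counted from the separated molecules. The next thing to ask is what the climb is made of, and here the partners can be taken apart at the saddle point. The 35.0 kcal/mol of electronic energy to distort partner A, the 36.1 kcal/mol of electronic energy to distort partner B and the electronic interaction energy of -30.9 kcal/mol between them add up to the barrier of 40.2 kcal/mol in electronic energy above the separated molecules at B3LYP-D3(BJ)/def2-SVP in the gas phase.

That sum stands at one level, so how do the three levels compare? The barrier in electronic energy above the separated molecules in the gas phase, always with the saddle point and the minima on both sides as optimised at B3LYP-D3(BJ)/def2-SVP, comes to 40.2 kcal/mol at B3LYP-D3(BJ)/def2-SVP, 44.0 kcal/mol at ωB97M-V/def2-TZVP and 44.6 kcal/mol at M06-2X/def2-TZVP. The blind forecast of 45.0 kcal/mol for the barrier in electronic energy above the separated molecules at M06-2X/def2-TZVP//B3LYP-D3(BJ)/def2-SVP in the gas phase was 0.4 kcal/mol too high, which counts as a hit.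

Which pair of frontier orbitals stands closer? The gap from the HOMO of partner A to the LUMO of partner B at B3LYP-D3(BJ)/def2-SVP, 8.1 eV, is larger than the gap from the HOMO of partner B to the LUMO of partner A at B3LYP-D3(BJ)/def2-SVP, 4.6 eV.

Now the distances, beginning with the bond that breaks. In the calculation it runs from a C5-N7 distance of 1.39 Å at the reactant end of the path to a C5-N7 distance of 1.65 Å at the transition state. The forecast of 2.00 Å for C5-N7 was 0.35 Å too long.

The bond forming at C5 has an N9-C5 distance of 1.42 Å at the product end of the path, set against an N9-C5 distance of 2.02 Å at the transition state. The forecast of 1.75 Å for N9-C5 was 0.27 Å too short.

The other new bond has a C6-N7 distance of 1.44 Å at the product end of the path, set against a C6-N7 distance of 1.52 Å at the transition state.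

Is there any intermediate to reckon with on the way? The path has a single stage.

Bond orders and charges need defining: by bond order is meant the Wiberg bond order in the IAO basis, by charge the IAO charge, at B3LYP-D3(BJ)/def2-SVP. Where has the charge gone between the partners? Partner B has given up 0.28 e of charge at the transition state, and partner A has taken up 0.28 e of charge at the transition state. Two atoms of the ring can be followed on their own. The optimised structures give a charge of -0.41 e on N9 at the reactant end of the path and a charge of -0.66 e on N9 at the transition state. For the other nitrogen they give a charge of -0.51 e on N7 at the reactant end of the path and a charge of -0.29 e on N7 at the transition state.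

How far has each bond come? The saddle point has C6-N7 with a bond order of 0.87, N9-C5 with a bond order of 0.39 and C5-N7 with a bond order of 0.68. Measured against the whole change, C6-N7 stands at 83% of its change in bond order, N9-C5 stands at 37% of its change in bond order and C5-N7 stands at 38% of its change in bond order. At the transition state, N9-C5 is less advanced than C6-N7, and at the transition state, C5-N7 is less advanced than C6-N7. Making and breaking thus advance less evenly than the forecaster assumed.

One question remains, the look of the transition state as a whole. On average the three forming and breaking bonds stand at 53% of their change in bond order at the transition state, and the calculation has a synchronicity of 0.72 at the transition state. The blind forecast that the transition state would be central holds: this is a central transition state.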